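Start with what the two paths have in common: the same pair of molecules, `COC(=O)C[N:2]=[N+:8]=[N-:6]` and `C/[CH:3]=[CH:9]/[N+](=O)[O-]`. The first carries a chain of three nitrogens, N2, N8 and N6, with N2 bonded to a methylene carbon next to the ester group and N6 at the free end. The second carries a carbon-carbon double bond between C3 and C9, and each of these carbons has one hydrogen. C3 bears the methyl group and C9 bears the nitro group. Each end of the nitrogen chain must find a carbon, and each drawn product holds a ring of five atoms: N2, N8, N6, C3 and C9. On either path N2-N8 drops to a single bond, and the bond between C3 and C9 drops to a single bond.

What, then, separates the paths? The pairing of the ends. One pairing is drawn as `COC(=O)C[N:2]=[N+:8]=[N-:6].C/[CH:3]=[CH:9]/[N+](=O)[O-]>>COC(=O)C[N:2]1[N:8]=[N:6][C@@H:3](C)[C@@H:9]1[N+](=O)[O-]`: N2-C9 forms and N6-C3 forms, and the ring of `COC(=O)CN1N=N[C@@H](C)[C@@H]1[N+](=O)[O-]` results. This is the nitro-bearing carbon at substituted nitrogen path. The other pairing is drawn as `COC(=O)C[N:2]=[N+:8]=[N-:6].C/[CH:3]=[CH:9]/[N+](=O)[O-]>>COC(=O)C[N:2]1[N:8]=[N:6][C@H:9]([N+](=O)[O-])[C@H:3]1C`: N2-C3 forms and N6-C9 forms, and the ring of `COC(=O)CN1N=N[C@H]([N+](=O)[O-])[C@H]1C` results. This is the nitro-bearing carbon at terminal nitrogen path. Same atoms, same ring size, with the methyl group and the nitro group traded between two positions.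

The drawings leave a good deal open, and a sceptic wants each item settled separately. How far has each path come at its transition state? How high does each transition state stand? Do the two differ in how far the new bonds have formed, or in where the charge sits? And how do the two products compare?

Take the first question, and begin by naming the yardstick: the charges are IAO charges and the bond orders are of Wiberg's kind, in the IAO basis, at B3LYP-D3(BJ)/def2-SVP. With that in hand, the calculation reports that the transition state is early in both paths.

Heights come next, and they need a convention of their own: unless something else is named, an energy here is an electronic energy at ωB97M-V/def2-TZVP on geometries from B3LYP-D3(BJ)/def2-SVP in the gas phase and a barrier is counted from the separated molecules. What has to be known now is how the two transition states stand against each other. In the calculation, going from the nitro-bearing carbon at substituted nitrogen path to the nitro-bearing carbon at terminal nitrogen path lowers the barrier in electronic energy above the separated molecules at ωB97M-V/def2-TZVP//B3LYP-D3(BJ)/def2-SVP in the gas phase by 3.4 kcal/mol, from 18.1 kcal/mol to 14.7 kcal/mol. With both heights in view, the verdict can be stated: the nitro-bearing carbon at terminal nitrogen path is favoured over the nitro-bearing carbon at substituted nitrogen path, of the paths computed.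

Where does that gap sit in the structures? Has one path simply travelled further along its bond changes by the time it reaches the transition state? On this the computed structures are plain: the two paths are about the same in the mean share of their change in bond order that the two forming bonds have made, the charge on N2 and the synchronicity, all at the transition state.

What remains to examine is how the charge is spread over the atoms that join. Take the terminal nitrogen. Here the charge on N6 at the transition state of the nitro-bearing carbon at substituted nitrogen path, -0.15 e, is more negative than that at the transition state of the nitro-bearing carbon at terminal nitrogen path, -0.12 e.

The carbons need the same scrutiny, each read against its own partner in the other path. One pairing has C9 with a charge of -0.09 e at the transition state of the nitro-bearing carbon at substituted nitrogen path, beside C3 with a charge of -0.10 e. The rival pairing has C3 with a charge of -0.06 e at the transition state of the nitro-bearing carbon at terminal nitrogen path, beside C9 with a charge of -0.15 e.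

Then the far end of each path: do the two rings stand in the same order as the two transition states? For the products, the reaction energy in electronic energy between the separate, relaxed molecules of the two sides at ωB97M-V/def2-TZVP//B3LYP-D3(BJ)/def2-SVP in the gas phase on the nitro-bearing carbon at substituted nitrogen path, -34.9 kcal/mol, is lower than that on the nitro-bearing carbon at terminal nitrogen path, -29.8 kcal/mol.

One question is left for the doubter: what do the two barriers look like with the method that supplied the geometries? There, the barrier in electronic energy above the separated molecules at B3LYP-D3(BJ)/def2-SVP in the gas phase on the nitro-bearing carbon at terminal nitrogen path, 8.1 kcal/mol, is lower than that on the nitro-bearing carbon at substituted nitrogen path, 11.0 kcal/mol.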